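Nitrogen, silicon and a carbonyl group sit side by side in this amide, with a methyl group and a trimethylsilyl group on the nitrogen and a furan ring on the carbonyl carbon: `C[N:1]([C:8](c1ccco1)=[O:7])[Si:3](C)(C)C>>C/[N:1]=[C:8](\c1ccco1)[O:7][Si:3](C)(C)C`.

The step drawn here, read from left to right, is a 1,3-shift of a silyl group from nitrogen to oxygen.

Take the left side atom by atom. N1 has three single bonds: one to the methyl carbon, one to Si3 and one to C8. Si3 carries three methyl groups besides N1. C8 is the carbonyl carbon, with its double bond to O7, its single bond to N1 and a single bond to the furan ring. That ring has five atoms, four carbons and one oxygen, and it is attached to C8 through the carbon beside the ring oxygen. O7 is bonded to C8 alone and carries no other group. No atom on either side has a formal charge. A single molecule reacts here: the same atoms stand on both sides, with no partner coming in and nothing leaving.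

Four bonds change between the labelled atoms. The Si3-N1 bond breaks and the Si3-O7 bond forms in the same step. C8-O7 drops to a single bond, and N1-C8 rises to a double bond. The furan ring and the methyl groups take part in none of these changes. The product is a silyl imidate: O7 now bears the trimethylsilyl group, and N1, with its methyl group, is doubly bonded to C8.

Gas phase, electronic energies, barriers from the reactant at its lowest located minimum; the geometries come from B3LYP-D3(BJ)/def2-SVP.

The barrier of this step: 16.4 kcal/mol at B3LYP-D3(BJ)/def2-SVP; 14.3 kcal/mol at ωB97M-V/def2-TZVP; the move, -2.1 kcal/mol.

The class's own record, 92 steps computed alike: a median move of -2.1 kcal/mol, eight of ten from -3.6 kcal/mol to -1.5 kcal/mol: this step lies inside that span.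

The barrier at B3LYP-D3(BJ)/def2-SVP with the class's median added came within 1.5 kcal/mol of the barrier at ωB97M-V/def2-TZVP in eight of ten or more of these steps: allow for as much on a next step of the class.

For this step too the sum came within the allowance: 14.3 kcal/mol, 0.0 kcal/mol from its barrier at ωB97M-V/def2-TZVP; taken as it is, the barrier at B3LYP-D3(BJ)/def2-SVP misses that at ωB97M-V/def2-TZVP by 2.1 kcal/mol; this step is one of the 92 steps counted.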